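Let us begin with what the forecaster has. It has the two structures and the bonds that change, along with the level, the medium and the question asked. It has no number from the calculation, neither a distance nor an energy. Here is the step as it stands on our board: `CC(C)C/[CH:2]=[CH:9]\[CH2:7][B:3](C)C>>CC(C)C[C@H:2]([B:3](C)C)[CH:9]=[CH2:7]`.

Let us walk along the chain on the left. C2 carries the isobutyl group, C9 is the middle carbon, and C7 is the methylene end bonded to boron. Boron carries two methyl groups as well. The isobutyl group and the boron-bearing methylene stand cis across the double bond between C2 and C9. On the right, C2 carries boron, the isobutyl group and a vinyl group made of C9 and C7. B3-C2 forms and B3-C7 breaks, while C9-C2 drops to a single bond and C7-C9 rises to a double bond. The step drawn here, read from left to right, is a 1,3-borotropic shift of an allylboron compound.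

Now the forecaster's reasoning, told at its own pace. The forecaster pictured a cyclic arrangement in which boron would bridge C2 and C7. The forecaster reasoned that the vacant p orbital on boron would overlap with the allyl pi system along the way. The forecaster thought the two methyl groups would leave that empty orbital unperturbed. The forecaster reasoned that a concerted shift within one molecule would build up no charge. The forecaster expected the barrier to lie below that of a sigmatropic shift of an all-carbon group. The forecaster judged that the cis alkene would already be close to the geometry the cyclic arrangement would demand. The forecaster argued that a bond from boron to a secondary carbon would be hardly weaker than one to a primary carbon. The forecaster inferred that the transition state would be central. The forecaster expected both boron-carbon distances to be stretched beyond a normal bond at the bridged point, with B3-C2 the longer of the two.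

We now turn to the calculation and take one item at a time. Let us begin with the two bonds to boron. We want the ends of the path on the board before we look at its middle. In the optimised minima we have a B3-C7 distance of 1.59 Å at the reactant end of the path and a B3-C2 distance of 1.59 Å at the product end of the path.

Now the saddle point, and the bond that is being made. The optimised structure has a B3-C2 distance of 1.83 Å at the transition state. The forecast of 2.25 Å for B3-C2 is 0.42 Å longer than the calculated value. For the other bond to boron we read a B3-C7 distance of 1.84 Å. The forecast of 2.15 Å for B3-C7 is 0.31 Å longer than the calculated value. Side by side, B3-C2 at the transition state, 1.83 Å, and B3-C7, 1.84 Å, are about the same.

Distances are one measure of the saddle point, and we want a second one that also reaches the allyl carbons. For that second measure, the bond orders are of Wiberg's kind, in the IAO basis and the charges are IAO charges, at B3LYP-D3(BJ)/def2-SVP. Around boron the calculation has a bond order of 0.59 for B3-C2 at the transition state and a bond order of 0.58 for B3-C7. Within the carbon frame we find a bond order of 1.29 for C7-C9 and a bond order of 1.24 for C9-C2. Measured along each bond's own change, B3-C2 has covered 61% of the way to its product bond order, and B3-C7 has covered 43% of the way to its product bond order. At the transition state, B3-C7 is less advanced than B3-C2. On average the two forming and breaking bonds stand at 52% of their change in bond order at the transition state, with a synchronicity of 0.83 at the transition state. The blind forecast that the transition state would be central holds: this is a central transition state. The path runs in two stages through a single transition state, with no minimum between them.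

That leaves the energy, the last item on our board. Barriers are counted from the minimum at the reactant end of the path; unless something else is named they are given in enthalpy, in the gas phase, at M06-2X/def2-TZVP//B3LYP-D3(BJ)/def2-SVP. Between the two minima the calculation arrives at a reaction energy in enthalpy between the minima at the two ends of the path at M06-2X/def2-TZVP//B3LYP-D3(BJ)/def2-SVP in the gas phase that comes to 4.0 kcal/mol. For the climb itself we get a barrier of 12.7 kcal/mol in enthalpy above the minimum at the reactant end of the path at M06-2X/def2-TZVP//B3LYP-D3(BJ)/def2-SVP in the gas phase. The blind forecast of 13.0 kcal/mol for the barrier in enthalpy above the minimum at the reactant end of the path at M06-2X/def2-TZVP//B3LYP-D3(BJ)/def2-SVP in the gas phase lies 0.3 kcal/mol over the calculated value and counts as a hit.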